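The task is to trace the reaction `N[CH2:7][C:4](=O)[N:3]=[C:8]=[O:9]>>[O+:9]#[C-:8].N[CH2:7][N:3]=[C:4]=O` along its path from the reactant end to the product end, bond by bond.

One bond has to be made and two have to be broken: C7-N3 forms, while N3-C8 and C7-C4 break. In the reactant `N[CH2:7][C:4](=O)[N:3]=[C:8]=[O:9]`, N3 stands between two carbons. One is C4, which carries a carbonyl oxygen and the methylene carbon C7; the other is C8, joined to O9 by a double bond. C7 bears the amino group. The product side holds two molecules. One is `[O+:9]#[C-:8]`, carbon monoxide, made of C8 and O9 alone, with the bond between them drawn as a triple bond. The other is `N[CH2:7][N:3]=[C:4]=O`, in which C7 is bonded to N3 and C4-N3 rises to a double bond. So C7, with its amino group, has to change partners, from C4 to N3, and C8 has to leave N3. The drawing leaves open how high the step climbs, where its transition state lies and how the bond changes are spaced along the path.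

The level is B3LYP-D3(BJ)/def2-SVP in the gas phase and the energies are given in electronic energy, unless something else is named; a barrier is counted from the minimum at the reactant end of the path. The charges are IAO charges and the bond orders are of Wiberg's kind, in the IAO basis.

The atoms to watch are C7, N3, C4 and C8. 3% into the stretch of the path in which the bonds change, the electronic energy at B3LYP-D3(BJ)/def2-SVP in the gas phase stands at 32.6 kcal/mol above the minimum at the reactant end of the path; C7-N3 is 2.48 Å long (bond order 0.02), N3-C8 is 1.27 Å long (1.79), C7-C4 is 1.76 Å long (0.81).

How high is the barrier of this step? The calculation gives a barrier of 75.3 kcal/mol in electronic energy above the minimum at the reactant end of the path at B3LYP-D3(BJ)/def2-SVP in the gas phase. Right beside it stands a barrier of 80.7 kcal/mol in electronic energy above the minimum at the reactant end of the path at ωB97M-V/def2-TZVP//B3LYP-D3(BJ)/def2-SVP in the gas phase.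

Where does the transition state lie? The transition state comes at 28% of the stretch of the path in which the bonds change, and judged by how far the bond changes have come, the transition state is central.

Which bond has come further at that point? N3-C8 is further along than C7-N3 at the transition state, and at the transition state, C7-N3 is less advanced than C7-C4.

The bond to look at next is C7-N3, the one that forms. 74% into the stretch of the path in which the bonds change, the electronic energy at B3LYP-D3(BJ)/def2-SVP in the gas phase stands at 43.3 kcal/mol above the minimum at the reactant end of the path; C7-N3 is 1.88 Å long (bond order 0.54), N3-C8 is 2.51 Å long (0.06), C7-C4 is 2.26 Å long (0.08).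

At 74% of that stretch the path is not yet at its end: the energy there lies 25.6 kcal/mol above the minimum at the product end of the path. The whole step comes with a 17.7 kcal/mol reaction energy in electronic energy between the minima at the two ends of the path at B3LYP-D3(BJ)/def2-SVP in the gas phase.

Do the bonds change together or one after the other? Along the path C7-C4 changes before C7-N3, and along the path N3-C8 changes before C7-N3. The path runs in one stage.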